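The bonds to be made in `Cl[C:10]([CH:7]=[C:1]=[O:4])=[O:3].C=C[CH:2]=[O:5]>>C=C[C@@H:2]1[O:3][C:10](Cl)=[CH:7][C:1](=[O:4])[O:5]1` are O3-C2 and C1-O5. As drawn, no bond breaks outright: C7-C1, O3-C10 and C2-O5 each drop to a single bond, and C10-C7 rises to a double bond. The ketene carbon C1 carries O4 and bonds to C7; the acid chloride carbon C10 carries chlorine and O3; the aldehyde carbon C2 carries the vinyl group and O5. The product carries a six-membered ring with two oxygen atoms in it, and the chlorine stays on its carbon. As drawn, from left to right, this step is a [4+2] cycloaddition of an alpha-oxoketene with a carbonyl compound to a 1,3-dioxin-4-one.

How high is the barrier of this step? In which kind of energy is it quoted, and from which zero is it counted? Does the figure stay in place from one kind of energy to the next? These questions need a convention: the level is ωB97M-V/def2-TZVP//B3LYP-D3(BJ)/def2-SVP in the gas phase and the energies are given in electronic energy, unless something else is named; a barrier is counted from the separated molecules. The calculation assigns the step a barrier of 4.3 kcal/mol in electronic energy above the separated molecules at ωB97M-V/def2-TZVP//B3LYP-D3(BJ)/def2-SVP in the gas phase. Zero-point energy is the next kind, and the step then carries a barrier of 6.4 kcal/mol in electronic energy with zero-point energy above the separated molecules at ωB97M-V/def2-TZVP//B3LYP-D3(BJ)/def2-SVP in the gas phase. The enthalpy of activation is the difference in enthalpy between the saddle point and the starting point of the count, the heat taken up at constant pressure on the way to the saddle point. On the enthalpy scale the step shows a barrier of 5.7 kcal/mol in enthalpy above the separated molecules at ωB97M-V/def2-TZVP//B3LYP-D3(BJ)/def2-SVP in the gas phase. The free energy brings a barrier of 19.1 kcal/mol in free energy (harmonic, 1 atm) above the separated molecules at ωB97M-V/def2-TZVP//B3LYP-D3(BJ)/def2-SVP in the gas phase. A separate treatment of the low vibrational modes gives a barrier of 19.5 kcal/mol in free energy (low modes after Grimme, 1 atm) above the separated molecules at ωB97M-V/def2-TZVP//B3LYP-D3(BJ)/def2-SVP in the gas phase. The standard state is the remaining choice, and the molar convention gives a barrier of 17.2 kcal/mol in free energy (harmonic, 1 M) above the separated molecules at ωB97M-V/def2-TZVP//B3LYP-D3(BJ)/def2-SVP in the gas phase and a barrier of 17.6 kcal/mol in free energy (low modes after Grimme, 1 M) above the separated molecules at ωB97M-V/def2-TZVP//B3LYP-D3(BJ)/def2-SVP in the gas phase.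

From where is the barrier counted? Two molecules offer two zeros: the separated molecules, and the complex that they form at the reactant end of the path. The second zero gives the step a barrier of 8.8 kcal/mol in electronic energy above the complex of the two partners at ωB97M-V/def2-TZVP//B3LYP-D3(BJ)/def2-SVP in the gas phase. The same zero also carries a barrier of 12.3 kcal/mol in free energy (low modes after Grimme, 1 M) above the complex of the two partners at ωB97M-V/def2-TZVP//B3LYP-D3(BJ)/def2-SVP in the gas phase. Counted from the complex of the two partners the barrier in electronic energy at B3LYP-D3(BJ)/def2-SVP in the gas phase is 6.0 kcal/mol higher than counted from the separated molecules. One caution: in a basis of this size each partner borrows the other's basis functions once the two are close, which lowers the complex and the transition state by a few kcal/mol against the separated molecules (basis-set superposition). The path ends with a reaction energy in electronic energy between the minima at the two ends of the path at B3LYP-D3(BJ)/def2-SVP in the gas phase that comes to -10.4 kcal/mol. The step has a reaction energy in electronic energy between the minima at the two ends of the path at ωB97M-V/def2-TZVP//B3LYP-D3(BJ)/def2-SVP in the gas phase that comes to -13.7 kcal/mol.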